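In `C=CC[N+:4](=[CH2:1])[O-:5]` the methylene carbon C1 is double-bonded to N4, which carries a positive formal charge, an allyl group and the negatively charged O5. In `C[C:8](C(F)(F)F)=[CH2:3]` the double bond joins the methylene carbon C3 to C8, and C8 bears a methyl group and a trifluoromethyl group.

Which bonds must change to reach `C=CC[N:4]1[CH2:1][C@:8](C)(C(F)(F)F)[CH2:3][O:5]1`? C1-C8 forms and O5-C3 forms. C1-N4 drops to a single bond, and C8-C3 drops to a single bond. The product is a ring of five atoms as drawn, with N4 next to O5 and with C8 as a carbon that carries four carbon neighbours. The allyl double bond stays as it was.

What does the saddle point look like? The reacting atoms form a ring of five atoms there, and the approach is endo. Endo and exo go by the alkene's methyl group here, and not by its trifluoromethyl group. The saddle point and the minima on both sides were optimised at B3LYP-D3(BJ)/def2-SVP in the gas phase; each of the other levels is a single point on those structures.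

How high is the barrier, and how does the number depend on the level that is named with it? A convention comes before any number: energies are given in electronic energy at B3LYP-D3(BJ)/def2-SVP in the gas phase, unless something else is named, and a barrier is counted from the separated molecules.

What does the other basis set do under the same functional name? In the calculation, in electronic energy in the gas phase, the change from B3LYP-D3(BJ)/def2-SVP to B3LYP-D3(BJ)/def2-TZVP//B3LYP-D3(BJ)/def2-SVP raises the barrier, counted from the separated molecules, by 6.4 kcal/mol.

What of the second functional name with its first basis set? Here, in electronic energy in the gas phase, the change from B3LYP-D3(BJ)/def2-SVP to M06-2X/6-31G(d)//B3LYP-D3(BJ)/def2-SVP moves the barrier, counted from the separated molecules, by 0.4 kcal/mol, which counts as about the same.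

And with its second basis set? For this level, in electronic energy in the gas phase, the change from B3LYP-D3(BJ)/def2-SVP to M06-2X/def2-TZVP//B3LYP-D3(BJ)/def2-SVP raises the barrier, counted from the separated molecules, by 6.6 kcal/mol.

What, then, are the barriers themselves, level by level in that order? As computed, keeping the structures of the saddle point and of the minima on both sides as B3LYP-D3(BJ)/def2-SVP gave them, the barrier in electronic energy above the separated molecules in the gas phase is 7.0 kcal/mol at B3LYP-D3(BJ)/def2-SVP, 13.4 kcal/mol at B3LYP-D3(BJ)/def2-TZVP, 7.4 kcal/mol at M06-2X/6-31G(d) and 13.7 kcal/mol at M06-2X/def2-TZVP.

What does the step release or cost between reactants and product? The geometry's own level gives a -31.7 kcal/mol reaction energy in electronic energy between the separate, relaxed molecules of the two sides at B3LYP-D3(BJ)/def2-SVP in the gas phase. Next comes a -23.1 kcal/mol reaction energy in electronic energy between the separate, relaxed molecules of the two sides at B3LYP-D3(BJ)/def2-TZVP//B3LYP-D3(BJ)/def2-SVP in the gas phase. The third level yields a -42.5 kcal/mol reaction energy in electronic energy between the separate, relaxed molecules of the two sides at M06-2X/6-31G(d)//B3LYP-D3(BJ)/def2-SVP in the gas phase. The fourth level has a -33.9 kcal/mol reaction energy in electronic energy between the separate, relaxed molecules of the two sides at M06-2X/def2-TZVP//B3LYP-D3(BJ)/def2-SVP in the gas phase.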